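As a synthetic chemist I read the drawing before anything else. The starting material `COC(OC)[C@H:9]1[CH:5]=[N:2][CH2:6]1` has a ring of four atoms with one substituent on it, a carbon carrying two methoxy groups. That substituent stands on C9. C9 also carries one hydrogen and is bonded to C5 and C6 in the ring. C5 has one hydrogen and a double bond to N2, and C6 is a plain methylene joining N2 back to C9. The step as drawn is `COC(OC)[C@H:9]1[CH:5]=[N:2][CH2:6]1>>COC(OC)/[CH:9]=[CH:5]/[N:2]=[CH2:6]`.

The step drawn here, read from left to right, is a four-electron ring opening of a 1-azetine.

Comparing the two sides bond by bond, C9-C6 breaks. C9-C5 rises to a double bond. N2-C6 rises to a double bond. C5-N2 drops to a single bond. The two methoxy groups and their carbon stay as they are, and the product is an open chain with a methylene end on nitrogen. No hydrogen moves.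

That leaves plain questions. How long is the breaking ring bond at the top of the path? How far have the other three bonds come by then? C9 holds the substituent, so does the charge on either end of the breaking bond shift much? And what does the whole change cost?

By bond order is meant the Wiberg bond order in the IAO basis, by charge the IAO charge, at B3LYP-D3(BJ)/def2-SVP. The ring bond starts with C9-C6 at 1.56 Å at the reactant end of the path, and the saddle point has C9-C6 at 2.11 Å at the transition state. That same structure carries a bond order of 0.59 for C9-C6, and C9-C6 has covered 42% of the way to its product bond order. Around the rest of the ring the calculation finds a bond order of 1.31 for C9-C5, a bond order of 1.35 for N2-C6 and a bond order of 1.60 for C5-N2. This is a central transition state, and along the path the bonds change in one stage.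

Now the two carbons that part company. The substituted end has -0.17 e on C9 at the reactant end of the path and -0.21 e on C9 at the transition state. The methylene end has -0.12 e on C6 at the reactant end of the path and -0.10 e on C6 at the transition state.

How high is the climb? The level is PBE0-D3(BJ)/def2-SVP//B3LYP-D3(BJ)/def2-SVP in the gas phase and the energies are given in free energy (low modes after Grimme, 1 M), unless something else is named; a barrier is counted from the reactant at its lowest located minimum. The opening of this ring costs a 34.3 kcal/mol barrier in free energy (low modes after Grimme, 1 M) above the reactant at its lowest located minimum at PBE0-D3(BJ)/def2-SVP//B3LYP-D3(BJ)/def2-SVP in the gas phase. What happens with a solvent around the molecule? Going from the gas phase to the SMD (solvation model based on density) continuum model of acetonitrile at B3LYP-D3(BJ)/def2-SVP, in electronic energy, raises the barrier, counted from the reactant at its lowest located minimum, by 1.7 kcal/mol.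

Where does the step end? Going from the ring to the open chain `C=N/C=C/C(OC)OC`, the calculation arrives at a -3.6 kcal/mol reaction energy in free energy (low modes after Grimme, 1 M) between the separate, relaxed molecules of the two sides at PBE0-D3(BJ)/def2-SVP//B3LYP-D3(BJ)/def2-SVP in the gas phase.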